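`C[C@@H:7]1[O:8][O:5][O:1][C@H:9]1C`

C9-C7 and O5-O8 are the two bonds that have to break in `C[C@@H:7]1[O:8][O:5][O:1][C@H:9]1C>>C[CH:7]=[O:8].C/[CH:9]=[O+:1]\[O-:5]`, and no link between atoms that were apart in the reactant is drawn. The step drawn here, read from left to right, is a cycloreversion of a primary ozonide to a carbonyl oxide and a carbonyl compound. The reactant is a five-membered ring in which three oxygen atoms in a row, O8, O5 and O1, are closed by the two carbons C7 and C9. Each of these carbons carries one methyl group and one hydrogen, and the two methyl groups are drawn trans across the ring. Cutting C9-C7 and O5-O8 opens the ring into two fragments. C7-O8 rises to a double bond in the aldehyde. C9-O1 rises to a double bond in the carbonyl oxide, where O1 bears a formal positive charge and terminal O5 a formal negative charge, with the methyl group on C9 drawn cis to O5. The geometries come from B3LYP-D3(BJ)/def2-SVP; the barriers, electronic energies in the gas phase, count from the reactant at its lowest located minimum. 16.6 kcal/mol at B3LYP-D3(BJ)/def2-SVP, 17.5 kcal/mol at B3LYP-D3(BJ)/def2-TZVP: this step's barrier moves by +0.9 kcal/mol between the two. For that change the class's median is +0.5 kcal/mol over 31 steps computed alike; eight of ten lie between -0.2 kcal/mol and +1.3 kcal/mol; this step lies inside that span. The class's median move is small, +0.5 kcal/mol, so it is the allowance that counts; what carries over to a next step computed alike is the barrier at B3LYP-D3(BJ)/def2-SVP plus the class's median, with an allowance of 0.8 kcal/mol, as an estimate of the barrier at B3LYP-D3(BJ)/def2-TZVP: the sum lay that near in eight of ten or more of the steps counted. For this step the sum of 16.6 kcal/mol and the median is 17.1 kcal/mol; the barrier at B3LYP-D3(BJ)/def2-TZVP is 17.5 kcal/mol, 0.4 kcal/mol away, within the allowance; without the median the distance is 0.9 kcal/mol. This step is itself among the 31 steps counted.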